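`Fc1ccccc1[C:8]#[N+:2][S-:6].CO[C:4]#[CH:1]>>CO[c:4]1[s:6][n:2][c:8](-c2ccccc2F)[cH:1]1`

`Fc1ccccc1[C:8]#[N+:2][S-:6].COC[C:4]#[CH:1]>>COC[c:4]1[s:6][n:2][c:8](-c2ccccc2F)[cH:1]1`

The pair shown is made of two reactions of a single class: from left to right as drawn, a 1,3-dipolar cycloaddition of a nitrile sulfide to an alkyne each time.

A single group separates the two structures: the methoxy member has a methoxy group on C4, and the methoxymethyl member has a methoxymethyl group there. The left-hand side of each reaction holds two molecules. One is the nitrile sulfide, the same in both members, with a fluorophenyl ring on C8, the atom chain C8, N2, S6, a formal positive charge on N2 and a formal negative charge on S6. The other is a terminal alkyne, whose triple bond joins C1, which bears hydrogen, to C4, which bears the varied group. The right-hand side of each reaction is one neutral molecule with a five-membered ring. Two new bonds, C8-C1 and S6-C4, close that ring. The triple bonds C8-N2 and C1-C4 of the left-hand side are gone, and both atom pairs are joined by ring bonds on the right-hand side, where the formal charges on N2 and S6 are absent. C4 is an alkyne carbon on the left-hand side and a ring carbon bonded to S6 and C1 on the right-hand side, and its group stays on it. In the methoxy member the oxygen of the group is bonded directly to C4, an atom whose bonds change. In the methoxymethyl member the methylene carbon of the group is bonded to C4, and the oxygen stands one atom away from C4, with that methylene carbon between them.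

Lower means further towards the negative; at 1.0 kcal/mol or less apart, two reaction energies are too close to call; both reaction energies are defined alike: the difference between the separate, relaxed molecules of the two sides, with the left-hand side subtracted; neither kind of energy has structures of its own: structures and harmonic frequencies are those of B3LYP-D3(BJ)/def2-SVP; the level B3LYP-D3(BJ)/def2-SVP and the gas phase are common to the four reaction energies; free energy is meant at 298.15 K, with each molecule as an ideal gas at 1 atm; two molecules end as one in both reactions: translation and rotation are given up for vibration, a loss of entropy that the free energy counts and the electronic energy does not.

In electronic energy the methoxy member shows a reaction energy of -87.2 kcal/mol, the methoxymethyl member one of -83.3 kcal/mol; the two differ by 3.9 kcal/mol, with the methoxy member the lower.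

In free energy the reaction energy of the methoxy member is -69.7 kcal/mol and that of the methoxymethyl member -65.6 kcal/mol; the two differ by 4.1 kcal/mol, with the methoxy member the lower.

Run the methoxymethyl member's reaction forwards and the methoxy member's backwards, on paper: the energy of that exchange is the methoxymethyl member's reaction energy less the methoxy member's.

As the kind of energy changes, the methoxy member's reaction energy shifts by +17.5 kcal/mol, the methoxymethyl member's by +17.7 kcal/mol; with its sign, the difference is +3.9 kcal/mol before and +4.1 kcal/mol after the change, 0.2 kcal/mol apart.

In this class, where 363 pairs of 281 reactions are counted, a pair's difference changes by a median of 0.3 kcal/mol, against 16.9 kcal/mol for a reaction energy alone, both as sizes; in eight pairs out of ten the change is 0.8 kcal/mol or less; ranking is possible in electronic energy for 186 pairs: in free energy the ranking comes out the same in 170, opposite in none, too close to call in 16; this pair was itself counted.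

On a further pair from this class, the difference in free energy can be put equal to the one in electronic energy, a rule that is off by 0.8 kcal/mol or less eight times out of ten; in 170 of the 186 ranked pairs the lower member stays the same; for a single reaction energy the median shift is 16.9 kcal/mol, two times the difference's 0.3 kcal/mol or more; agreement between the two settings is counted; the accuracy of the harmonic treatment is a separate matter.

The rule, applied to this pair, misses by 0.2 kcal/mol, within the 0.8 kcal/mol allowed; and the methoxy member keeps the lower reaction energy from electronic energy to free energy.

How often such an estimate holds was counted on some computed cases of the class; for further cases it may hold less often.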